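What does the calculation say about `[C:2](/[O:9][CH2:3][CH:5]=[CH2:4])(C1C(OCC=1O)=O)=[CH:8]\Oc1ccc(Br)cc1>>Brc1ccc(cc1)O[C@H:8]([C:2](=[O:9])C1=C(O)COC1=O)[CH2:4][CH:5]=[CH2:3]`: how high is the barrier, and what do the bonds look like at the saddle point?

On seeing the structures, the forecaster thought of one concerted shift with no charged intermediate. This is the Claisen rearrangement of an allyl enol ether.

Let us read the drawing together. In the reactant C3 is bonded to O9, and double bonds join C2 to C8 and C4 to C5. C2 carries the lactone ring, and C8 carries the bromophenoxy group. In the product C4 is bonded to C8, O9 is a carbonyl oxygen on C2, and the double bond of the allyl unit lies between C5 and C3. So C4-C8 forms and C3-O9 breaks, while O9-C2 turns into a double bond and C2-C8 becomes single.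

Now the reasoning about the barrier. The forecaster reasoned that the ring on C2 would act as an electron-poor acceptor, probably a mistake, since the ring is attached through the electron-rich carbon of its enol and is more likely a π donor. It expected conjugation with that ring and a weak contact from the enol hydroxyl group to stabilise the new carbonyl, and both should lower the barrier. The aryloxy group on C8 was expected to donate electrons and, mistakenly, to make C8 more nucleophilic, when such a donor in fact does that for the far carbon, C2; the forecaster judged that the loss of its enol ether conjugation would take part of that supposed gain back. Any conjugation in the reactant that had to be distorted should also cost something. The forecaster concluded with one figure for the barrier.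

For the geometry, the forecaster expected bond breaking to run ahead of bond making. It reasoned that the supposed acceptor at C2 and the donor at C8 would favour a looser, more dissociative transition state. It argued that the exothermicity should put that state early along the forming bond. It therefore guessed that C3-O9 would be stretched and that C4-C8 would be long.

Let us set all that beside the calculation. Both geometries and energies were taken from OrbMol v2, which is a neural network potential. Gas-phase electronic energy is meant, counted from the minimum on the reactant side.

For the step you asked about, the calculation gives a barrier of 24.7 kcal/mol. The blind forecast of 24.0 kcal/mol for the barrier turned out 0.7 kcal/mol too low. The step as a whole comes with a reaction energy that comes to -26.2 kcal/mol from start to end of the path. A single starting conformer stands behind the barrier.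

Now look at the bonds. Bond orders are Wiberg's, computed with GFN2-xTB. Around C2, the saddle point has a bond order of 1.38 for C2-C8 at the transition state and a bond order of 1.32 for O9-C2. The allyl unit shows a bond order of 1.38 for C5-C3 and a bond order of 1.55 for C4-C5. The bond that forms and the bond that breaks carry a bond order of 0.28 for C4-C8 and a bond order of 0.43 for C3-O9.

Distances come next. At the carbon-oxygen bond that breaks, the reactant has a C3-O9 distance of 1.44 Å at the path's reactant end, and the saddle point has C3-O9 measuring 1.92 Å at the saddle. The forecast of 2.05 Å for C3-O9 lay 0.13 Å too long. At the carbon-carbon bond that forms, the product has C4-C8 of length 1.53 Å at the product end, and the saddle point has C4-C8 at 2.26 Å in the transition structure. The forecast of 2.35 Å for C4-C8 was 0.09 Å too long. The potential aims to copy ωB97M-V in def2-TZVPD. A correction fitted to DFT on steps of this kind lowered the energy of the saddle point by three tenths of a kcal/mol. Not drawn is a hydrogen bond at the transition state and at the end, from a hydroxyl hydrogen to O9.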